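`C=[CH:3][C:2]1(N)O[CH:7]1[CH3:4]`

Start from the drawing, with the groups on the reacting atoms: an amino group on C2, a vinyl group on C2 through C3, and a methyl group, C4, on C7, in `C=[CH:3][C:2]1(N)O[CH:7]1[CH3:4]>>C=[C:3]=[C:2](N)O[CH:7]=[CH2:4].[H][H]`. A hydrogen-hydrogen bond forms, a carbon-carbon bond breaks, two carbon-hydrogen bonds break and two carbon-carbon single bonds become double bonds: this pattern the step shares with the other members of its class, steps that start from one molecule, all from two public data sets, all recomputed at one level. For the class it counts which bonds change and which of them share an atom, nothing else in the molecule; no member has more than 8 non-hydrogen atoms. For my own use, the reactant: one molecule built on a three-membered ring of C2, C7 and one oxygen. C2 bears no hydrogen; its four neighbours are the ring oxygen, C7, the amino nitrogen and C3. C3 bears H3 and a double bond to a terminal methylene carbon. C7 bears one hydrogen, and its other neighbours are the ring oxygen, C2 and C4. H4 is one of the three hydrogens of the methyl group at C4. C3-H3 breaks and C4-H4 breaks, and H3-H4 forms: that is the second product, a hydrogen molecule. C2-C7 breaks, and the three-membered ring opens. At the saddle point the reacting atoms H3, C3, C2, C7, C4 and H4 form a ring of six atoms. C2-C3 rises to a double bond and C7-C4 rises to a double bond. New in the open-chain product: C3 carries two double bonds and no hydrogen, C2 carries the amino group, the oxygen and its double bond to C3, and that oxygen now joins C2 to C7, whose double bond runs to C4, a methylene end. Measured from the minimum at the reactant end of the path, the two barriers share one level, B3LYP-D3(BJ)/def2-SVP, which also gave geometries and harmonic frequencies; the gas counts as ideal, 1 atm, 298.15 K; in this class one molecule passes through the saddle point. From electronic to Gibbs free energy a barrier adds three changes: zero-point energy, thermal enthalpy, and entropy times minus the temperature. In free energy the barrier of this step reads 74.5 kcal/mol, in electronic energy 81.7 kcal/mol: they differ by the correction, -7.2 kcal/mol. In the 32 steps counted for this class the median correction is -7.0 kcal/mol, four in five from -8.3 kcal/mol to -5.2 kcal/mol; this step's correction lies inside that range. A margin of 1.8 kcal/mol around the electronic barrier less 7.0 kcal/mol took in at least four in five of these steps: keep it for a further step. 81.7 kcal/mol less 7.0 kcal/mol leaves 74.7 kcal/mol; computed: 74.5 kcal/mol; the gap, 0.2 kcal/mol, lies inside the margin. On the same geometries the more reliable ωB97M-V/def2-TZVP gives this step an electronic barrier of 94.2 kcal/mol.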